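Which groups sit at the reacting atoms of `C/[CH:8]=[CH:1]/[CH-:3][N+:2]#[C:9]c1ccccc1>>C[C@@H:8]1[CH:1]=[CH:3][N:2]=[C:9]1c1ccccc1`? Look at the two carbons that meet: C8 carries a methyl group and one hydrogen, and C9 carries a phenyl group. The step drawn here, read from left to right, is a 1,5-electrocyclisation of a C-vinyl nitrile ylide. What lies between those two carbons in `C/[CH:8]=[CH:1]/[CH-:3][N+:2]#[C:9]c1ccccc1`? You walk from C8 along a double bond to C1, then along a single bond to C3, which bears one hydrogen and the formal negative charge. C3 is bonded to N2, which bears the formal positive charge, and N2 is joined to C9 by a triple bond. Which bonds change? C9-C8 forms and closes the chain of five atoms. C1-C8 drops to a single bond, and C3-C1 rises to a double bond. The carbon-nitrogen triple bond becomes a double bond. What is new in `C[C@@H:8]1[CH:1]=[CH:3][N:2]=[C:9]1c1ccccc1`? You now have a neutral five-membered ring containing one nitrogen, with no formal charges, and C8 is a stereocentre bearing the methyl group and its hydrogen. Geometries from B3LYP-D3(BJ)/def2-SVP; on them electronic energies in the gas phase, barriers from the reactant at its lowest located minimum. This step's barrier reads 12.0 kcal/mol at B3LYP-D3(BJ)/def2-SVP and 9.2 kcal/mol at ωB97M-V/def2-TZVP, a move by -2.8 kcal/mol. The median move among 145 steps of its class computed alike is -2.7 kcal/mol; the middle eight tenths reach from -3.6 kcal/mol to -2.0 kcal/mol: this step lies inside that span. The barrier at B3LYP-D3(BJ)/def2-SVP with the class's median added came within 0.9 kcal/mol of the barrier at ωB97M-V/def2-TZVP in eight of ten or more of these steps: allow for as much on a next step of the class. By themselves this step's two barriers differ by 2.8 kcal/mol; adding the median gives 9.3 kcal/mol and leaves 0.1 kcal/mol: within the allowance. The 145 steps counted include this step.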